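The alcohol `COC[CH2:5][OH:9]` carries its hydroxyl group on C5, and a methoxymethyl group sits on the same carbon. The ketone `C[C:6](=[O:1])CF` has a methyl group and a fluoromethyl group on its carbonyl carbon C6. The step as drawn is `COC[CH2:5][OH:9].C[C:6](CF)=[O:1]>>COC[CH:5]=[O:9].C[C@@H:6](CF)[OH:1]`. H5-C6 and H9-O1 form, while H5-C5 and O9-H9 break; C5-O9 rises to a double bond and C6-O1 drops to a single bond.

The step drawn here, read from left to right, is an uncatalysed transfer of two hydrogens from an alcohol to a carbonyl group.

From the structures one would expect H5 to travel from C5 to C6 as a hydride and H9 to travel from O9 to O1 as a proton. The forecaster reasoned that a discrete ion pair would be far too costly, and it expected both transfers to run in one stage with a single transition state and no intermediate. The forecaster reasoned that the fluoromethyl group would help the hydride land on C6 and would slightly resist the proton at O1. It expected the methoxymethyl group to do little for the aldehyde developing at C5. The forecaster reasoned that hydride transfer between two carbons would be inherently demanding, and it judged that neither group would polarize the system strongly. The forecaster expected the overall change to be close to thermoneutral, so the transition state should be central. Within the single event it expected the proton transfer between the oxygens to be the easier motion, and it reasoned that O9-H9 would change before H5-C5.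

Turning to the calculation, unless something else is named, an energy here is an electronic energy at B3LYP-D3(BJ)/def2-SVP in the gas phase and a barrier is counted from the complex of the two partners. Throughout, bond orders are Wiberg bond orders in the IAO basis and charges are IAO charges. For the two hydrogens H5 and H9, at 1% of the stretch of the path in which the bonds change, the electronic energy at B3LYP-D3(BJ)/def2-SVP in the gas phase is 17.6 kcal/mol above the complex of the two partners, with H5-C6 at 1.88 Å (bond order 0.05), H9-O1 at 1.62 Å (0.11), H5-C5 at 1.11 Å (0.88), O9-H9 at 0.98 Å (0.76).

Where does the transition state lie? The transition state is reached at 39% of the stretch of the path in which the bonds change. Around the same two hydrogens, at 39% of the stretch of the path in which the bonds change, the electronic energy at B3LYP-D3(BJ)/def2-SVP in the gas phase is 36.1 kcal/mol above the complex of the two partners, with H5-C6 at 1.34 Å (bond order 0.44), H9-O1 at 1.19 Å (0.44), H5-C5 at 1.33 Å (0.47), O9-H9 at 1.20 Å (0.43). As to its position, the blind forecast that the transition state would be central holds: the four forming and breaking bonds have made 49% of their change in bond order at the transition state, on average: by that measure (under 40% early, over 60% late) it is central; where it lies on the way, in per cent of the stretch, is another measure.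

Do H5-C5 and O9-H9 change one after the other? The blind forecast that O9-H9 would change before H5-C5 along the path does not hold: along the path H5-C5 and O9-H9 change together. For these two bonds, H5-C5 is half changed at 39% of the stretch of the path in which the bonds change and O9-H9 is half changed at 40% of that stretch. H5-C6, H9-O1, H5-C5 and O9-H9 are about equally far along at the transition state. On the shape of the path, the blind forecast that the path would run in one stage holds: along the path the bonds change in one stage.

How high does the transition state stand? The calculation gives a 40.4 kcal/mol barrier at ωB97M-V/def2-TZVP//B3LYP-D3(BJ)/def2-SVP in the gas phase, in electronic energy, above the complex of the two partners. The path's own profile carries a 36.1 kcal/mol barrier at B3LYP-D3(BJ)/def2-SVP in the gas phase, in electronic energy, above the complex of the two partners. The blind forecast of 34.0 kcal/mol for the barrier in electronic energy above the complex of the two partners at B3LYP-D3(BJ)/def2-SVP in the gas phase was 2.1 kcal/mol too low.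

At 39% of the stretch of the path in which the bonds change, the path is not yet at its end: the energy there lies 25.7 kcal/mol above the minimum at the product end of the path. The step as drawn has a 10.4 kcal/mol reaction energy at B3LYP-D3(BJ)/def2-SVP in the gas phase, in electronic energy, between the minima at the two ends of the path. At this level and between these minima, the step is more uphill than the nearly thermoneutral change that the forecaster expected.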